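The forecaster thought first of a swap of two groups between two nitrogens. It reasoned that the methyl carbon and the formyl carbon would each be bound in part to both nitrogens as the exchange goes through. The formyl carbon, it thought, could tolerate that. The forecaster argued that an acyl carbon should take a second heteroatom readily, and that the carbonyl oxygen would absorb charge.

The methyl carbon was expected to be the harder part. The forecaster reasoned that a small ring would set the two nitrogens at a narrow angle around it. A front-side handover would result, where a saturated carbon should want a linear one. The forecaster concluded that this distortion would push the barrier beyond what a thermal process could cross.

How long would the two bonds to the methyl carbon be? The forecaster judged the amine nitrogen to be the better donor, so it expected the departing methyl to be gripped more tightly than the arriving one. The breaking bond should then be slightly shorter than the forming one. Both were expected to be long and close to equal.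

Where would the saddle point lie? The forecaster assumed that neither side of the equation would gain much. From that, and from the even look of the ring, it expected a central transition state.

Now the structures as drawn. The whole step is `C[NH:9][CH3:4].N[NH:6][CH:1]=O>>N[NH:6][CH3:4].C[NH:9][CH:1]=O`, and partner A is `C[NH:9][CH3:4]`, which bears C4 and N9, and partner B is `N[NH:6][CH:1]=O`, which bears C1 and N6. C4-N9 and N6-C1 break; C4-N6 and N9-C1 form. The reacting atoms C4, N6, C1 and N9 close a ring of four atoms at the transition state.

What does the optimised saddle point show for the arriving methyl? The calculation finds a C4-N6 distance of 2.13 Å at the transition state. The forecast of 2.10 Å for C4-N6 is 0.03 Å shorter than the calculated value and counts as a hit.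

The bond on which the methyl leaves started from a C4-N9 distance of 1.45 Å at the reactant end of the path. The saddle point has a C4-N9 distance of 2.08 Å at the transition state. On this distance, the forecast of 2.02 Å for C4-N9 is 0.06 Å shorter than the calculated value and counts as a hit.

The formyl carbon is the other corner of the ring. There N9-C1 at the transition state, 1.52 Å, is shorter than C4-N6, 2.13 Å, and N6-C1 at the transition state, 1.55 Å, is shorter than C4-N9, 2.08 Å.

How far has each bond come? A convention is needed: charges are IAO charges and bond orders are Wiberg bond orders in the IAO basis, at B3LYP-D3(BJ)/def2-SVP. On the methyl side, C4-N6 has covered 40% of the way to its product bond order at the transition state, and C4-N9 has covered 57% of the way to its product bond order. On the formyl side, N9-C1 has covered 66% of the way to its product bond order, and N6-C1 has covered 37% of the way to its product bond order. Over the ring, the four forming and breaking bonds have made 50% of their change in bond order on average. As to its place on the path, the blind forecast that the transition state would be central holds: the saddle point is central.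

What remains is the height. For the energies, what follows is electronic energy at M06-2X/def2-TZVP on geometries from B3LYP-D3(BJ)/def2-SVP in the gas phase wherever nothing else is named, with each barrier counted from the complex of the two partners. The two ends of the path are separated by a reaction energy of 1.5 kcal/mol in electronic energy between the minima at the two ends of the path at M06-2X/def2-TZVP//B3LYP-D3(BJ)/def2-SVP in the gas phase. The climb comes out as an 87.6 kcal/mol barrier in electronic energy above the complex of the two partners at M06-2X/def2-TZVP//B3LYP-D3(BJ)/def2-SVP in the gas phase. Against this number, the blind forecast of 65.0 kcal/mol for the barrier in electronic energy above the complex of the two partners at M06-2X/def2-TZVP//B3LYP-D3(BJ)/def2-SVP in the gas phase lies 22.6 kcal/mol under the calculated value.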